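`CCC[c:5]1[n:1][n:9][cH:2][n:11][n:6]1.[CH:8]#[CH:4]>>CCC[C@:5]12[N:1]=[N:9][C@H:2]([N:11]=[N:6]1)[CH:4]=[CH:8]2`

`CCC[c:5]1[n:1][n:9][cH:2][n:11][n:6]1.CO[C:4]#[CH:8]>>CCC[C@:5]12[N:1]=[N:9][C@H:2]([N:11]=[N:6]1)[C:4](OC)=[CH:8]2`

The two reactions shown share their class: either one, taken from left to right as drawn, is a Diels-Alder reaction of an azine with an alkyne.

Both reactions start from the same ring on the left-hand side: six members, C5, N1, N9, C2, N11 and N6, with a propyl group on C5 and a hydrogen on C2. Its partner on that side is an alkyne, C8 triple-bonded to C4, with a hydrogen on C8 in both. The hydrogen member has a second hydrogen on C4; the methoxy member has a methoxy group there, joined through its oxygen. The right-hand side of each reaction is one bicyclic molecule with C5 and C2 as bridgeheads. Three two-atom bridges link them: N1-N9, N6-N11 and C8-C4. New on the right are C5-C8 and C2-C4, so two bonds form, the same two in both members. No pair of atoms bonded on the left has lost its bond; the bond types change. N1-N9 rises to a double bond, and so does N6-N11. C5-N1, C5-N6, C2-N9 and C2-N11 each drop to a single bond. C8-C4 goes from triple to double. Note to self: the one changed group sits directly on C4, an atom whose bonds change, on both sides. On the left C4 is an alkyne carbon; on the right it is bonded to C2 and double-bonded to C8.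

The four reaction energies are electronic energies, computed for the gas phase; lower means more negative or less positive, and a lower member is named only where the two differ by more than 1.0 kcal/mol; structures are not part of the comparison: reactants and products are those optimised at B3LYP-D3(BJ)/def2-SVP for both levels; one definition serves both members: right-hand side less left-hand side, taken between the separate, relaxed molecules of the two sides.

At B3LYP-D3(BJ)/def2-SVP the reaction energy of the hydrogen member is -41.7 kcal/mol and that of the methoxy member -48.0 kcal/mol; the methoxy member's reaction energy is the lower of the two, by 6.3 kcal/mol.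

At B3LYP-D3(BJ)/def2-TZVP, -36.6 kcal/mol is computed as the reaction energy of the hydrogen member, -42.7 kcal/mol as that of the methoxy member; the methoxy member's reaction energy is the lower of the two, by 6.1 kcal/mol.

The methoxy member's reaction energy less the hydrogen member's equals the energy of an exchange on paper, in which the methoxy member's reaction runs forwards and the hydrogen member's backwards.

The shifts from B3LYP-D3(BJ)/def2-SVP to B3LYP-D3(BJ)/def2-TZVP are +5.1 kcal/mol (the hydrogen member) and +5.3 kcal/mol (the methoxy member); the difference between the two changes by 0.2 kcal/mol, from -6.3 kcal/mol to -6.1 kcal/mol.

From 84 reactions of this class 100 pairs were formed and counted: 0.6 kcal/mol is the median size of a difference's change, 4.9 kcal/mol that of a reaction energy's shift; in eight pairs out of ten the change is 1.0 kcal/mol or less; ranking is possible at B3LYP-D3(BJ)/def2-SVP for 82 pairs: at B3LYP-D3(BJ)/def2-TZVP the ranking comes out the same in 77, opposite in none, too close to call in 5; the pairs counted for the class include this pair.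

If a further pair from the class is to be judged, no correction is applied: the difference at B3LYP-D3(BJ)/def2-SVP is taken over at B3LYP-D3(BJ)/def2-TZVP, and eight times out of ten that misses by 1.0 kcal/mol or less; of the 82 ranked pairs the ranking survives in 77; for a single reaction energy the median shift is 4.9 kcal/mol: at least twice a difference's 0.6 kcal/mol; agreement between the two settings is counted; the accuracy of either level is a separate matter.

For this pair the rule is off by 0.2 kcal/mol, a miss within the 1.0 kcal/mol that covers eight pairs in ten; the ranking is the same both times: the methoxy member lies lower at B3LYP-D3(BJ)/def2-SVP and at B3LYP-D3(BJ)/def2-TZVP.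

How often such an estimate holds was counted on some computed cases of the class; for further cases it may hold less often.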